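`C[Si](C)(C)[c:7]1c(=O)o[cH:5][cH:6][cH:8]1.Br[C:2]#[CH:4]>>C[Si](C)(C)[C@@:7]12C(=O)O[C@@H:5]([CH:6]=[CH:8]1)[CH:4]=[C:2]2Br`

`C[Si](C)(C)[c:7]1c(=O)o[cH:5][cH:6][cH:8]1.[CH:2]#[CH:4]>>C[Si](C)(C)[C@:7]12C(=O)O[C@H:5]([CH:6]=[CH:8]1)[CH:4]=[CH:2]2`

One class holds both reactions shown: taken from left to right as drawn, either one is a Diels-Alder reaction of a 2-pyrone with an alkyne.

The bromo member and the hydrogen member share one left-hand partner, the pyrone with a trimethylsilyl group on C7, whose ring runs through C7, C8, C6, C5, the ring oxygen and the carbonyl carbon. Beside it stands an alkyne with the triple bond C2-C4: bromoethyne in the bromo member, ethyne in the hydrogen member. The right-hand side of each reaction is one molecule, a bicyclic lactone with C7 and C5 as bridgeheads, linked by three bridges of two atoms each: the carbonyl carbon with the ring oxygen, C8 with C6, and C2 with C4. The changes in the drawing are the same for both reactions. Two bonds form, C7-C2 and C5-C4, and none breaks. C7-C8 and C6-C5 each drop to a single bond. C8-C6 rises to a double bond. C2-C4 drops from a triple to a double bond. The one changed group is the substituent on C2: a bromine atom in the bromo member, a hydrogen atom in the hydrogen member. On both sides it sits directly on C2, an atom whose bonds change: an alkyne carbon on the left-hand side, an alkene carbon bonded to C7 on the right-hand side.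

A reaction energy is, for both members, the difference between the separate, relaxed molecules of the two sides, left-hand side subtracted from right-hand side; the structures of reactants and products were optimised once, at B3LYP-D3(BJ)/def2-SVP, and both levels use them; reaction energies are ranked with their signs, the more negative being the lower, and not ranked at 1.0 kcal/mol or less apart; only the level changes; the reaction energies stay electronic and in the gas phase.

At M06-2X/def2-TZVP, -35.9 kcal/mol is computed as the reaction energy of the bromo member, -32.2 kcal/mol as that of the hydrogen member; the difference comes to 3.7 kcal/mol, and the lower value belongs to the bromo member.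

At ωB97M-V/def2-TZVP the bromo member shows a reaction energy of -41.1 kcal/mol, the hydrogen member one of -36.4 kcal/mol; the difference comes to 4.7 kcal/mol, and the lower value belongs to the bromo member.

The difference, the hydrogen member's reaction energy less the bromo member's, is what a formal exchange would cost or give: the hydrogen member's reaction forwards together with the bromo member's backwards.

As the level changes, the bromo member's reaction energy shifts by -5.2 kcal/mol, the hydrogen member's by -4.2 kcal/mol; with its sign, the difference is +3.7 kcal/mol before and +4.7 kcal/mol after the change, 1.0 kcal/mol apart.

Within the class (550 counted pairs from 320 reactions), this change of level shifts a reaction energy by 4.8 kcal/mol and the difference within a pair by 0.5 kcal/mol, median sizes; in eight pairs out of ten the difference changes by at most 0.8 kcal/mol; a lower member is named at M06-2X/def2-TZVP in 435 pairs; at ωB97M-V/def2-TZVP that member stays lower in 402, gives way in none, and the call is too close in 33; this pair was itself counted for the class.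

For a pair of the class that was not counted, take the difference at ωB97M-V/def2-TZVP to be its value at M06-2X/def2-TZVP: within 0.8 kcal/mol of that value eight times out of ten; in 402 of the 435 ranked pairs the lower member stays the same; one reaction energy alone shifts by 4.8 kcal/mol in the median, at least double the 0.5 kcal/mol of a difference; what is measured is the change of level, not the error of either level.

For this pair the rule is off by 1.0 kcal/mol, a miss outside the 0.8 kcal/mol that covers eight pairs in ten; at M06-2X/def2-TZVP as at ωB97M-V/def2-TZVP, the lower reaction energy belongs to the bromo member.

How often such an estimate holds was counted on some computed cases of the class; for further cases it may hold less often.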